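The 1,3-dioxolan-2-yl member is drawn as `C[CH2:1][OH:7].FC(F)[C:2](C1OCCO1)=[O:9]>>C[CH:1]=[O:7].FC(F)[C@@H:2](C1OCCO1)[OH:9]`, and the 2-furyl member as `C[CH2:1][OH:7].FC(F)[C:2](c1ccco1)=[O:9]>>C[CH:1]=[O:7].FC(F)[C@H:2](c1ccco1)[OH:9]`. The two reactions drawn here belong to one class: read from left to right, each is an uncatalysed transfer of two hydrogens from an alcohol to a carbonyl group.

Both members begin from the same alcohol, ethanol, `C[CH2:1][OH:7]`, in which C1 bears a methyl group, the hydrogen H1 and the hydroxyl group O7-H7. Each carbonyl partner is a ketone with C2 double-bonded to O9, and its difluoromethyl group on C2 is also common to both. The bond changes are the same in the two members: H1-C1 and O7-H7 break, while H1-C2 and H7-O9 form. As drawn, the C1-O7 bond rises to a double bond and the C2-O9 bond drops to a single bond. One group is changed: the second substituent on C2, which stands directly on an atom that gains a bond. In the 1,3-dioxolan-2-yl member, `FC(F)[C:2](C1OCCO1)=[O:9]`, this group is a saturated five-membered ring with two oxygens, joined to C2 through the ring carbon between them. In the 2-furyl member, `FC(F)[C:2](c1ccco1)=[O:9]`, it is a five-membered furan ring with one oxygen, joined to C2 through a ring carbon next to that oxygen. Ethanol ends as acetaldehyde, `C[CH:1]=[O:7]`. The other product is a secondary alcohol, `[OH:9][C@@H:2](C(F)F)C1OCCO1` in the 1,3-dioxolan-2-yl member and `[OH:9][C@@H:2](c1ccco1)C(F)F` in the 2-furyl member, whose C2 carries the former H1, the hydroxyl group H7-O9, the difluoromethyl group and the changed ring.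

Every barrier below is computed at B3LYP-D3(BJ)/def2-SVP in the gas phase; both kinds of energy are computed on one set of geometries, optimised at B3LYP-D3(BJ)/def2-SVP, with the harmonic frequencies from there; for either member a barrier is the height above the separated molecules; which barrier is the lower is said only for gaps over 1.0 kcal/mol; 298.15 K and 1 atm, ideal gas, are the conditions of the free energies; two freely moving molecules have become one body at the saddle point, which trades translation and rotation for vibration, and the free energy counts this trade where the electronic energy does not. The 1,3-dioxolan-2-yl member's barrier stands at 9.5 kcal/mol and the 2-furyl member's at 19.9 kcal/mol in electronic energy: the 1,3-dioxolan-2-yl member has the lower barrier, by 10.4 kcal/mol. In free energy the barrier is 19.8 kcal/mol for the 1,3-dioxolan-2-yl member and 28.7 kcal/mol for the 2-furyl member; the 1,3-dioxolan-2-yl member's is the lower by 8.9 kcal/mol. The 1,3-dioxolan-2-yl member's barrier moves by +10.3 kcal/mol from electronic energy to free energy, the 2-furyl member's by +8.8 kcal/mol: the gap (the 2-furyl member's barrier less the 1,3-dioxolan-2-yl member's) goes from +10.4 kcal/mol to +8.9 kcal/mol and so moves by 1.5 kcal/mol. Among 250 counted pairs that 226 reactions of the class form, the same change of the kind of energy moves a barrier by 9.8 kcal/mol in the median and a pair's gap by 0.5 kcal/mol, sizes without sign; eight of ten gaps move by 0.9 kcal/mol or less; where the gap is called in electronic energy, in 136 pairs, the order holds in free energy in 110, turns in none and is too close to call in 26; the count takes in this pair too. Should a further pair of this class come up, the gap in free energy is estimated as the gap in electronic energy, plus or minus 0.9 kcal/mol in eight cases of ten; the barriers themselves move at least twice as far: 9.8 kcal/mol in the median against 0.5 kcal/mol; these numbers leave aside how near the harmonic treatment comes to the truth. Worked on this pair: a move of 1.5 kcal/mol, beyond the allowance of 0.9 kcal/mol; the pair's order holds: the 1,3-dioxolan-2-yl member has the lower barrier in electronic energy and in free energy.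

How often such an estimate holds was counted on some computed cases of the class; for further cases it may hold less often.

Outside that comparison, on the same geometries, the more reliable ωB97M-V/def2-TZVP gives electronic barriers of 19.8 kcal/mol for the 1,3-dioxolan-2-yl member and 28.5 kcal/mol for the 2-furyl member.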